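`COC(=O)[C:3]1=[C:8](c2ccoc2)[C@@H:2]2O[C@H:4]1[CH:7]=[CH:6]2`

Look at C2-C8 and C4-C3: these are the two bonds that have to break in `COC(=O)[C:3]1=[C:8](c2ccoc2)[C@@H:2]2O[C@H:4]1[CH:7]=[CH:6]2>>COC(=O)[C:3]#[C:8]c1ccoc1.o1[cH:2][cH:6][cH:7][cH:4]1`. As drawn, from left to right, this step is a retro-Diels-Alder loss of an alkyne from a 7-oxanorbornadiene to a furan.

What is the reactant, then? Start with its six-membered carbon ring, and walk round it: C2, C8, C3, C4, C7, C6, and back to C2. One oxygen atom bridges C2 and C4, and this bridge also marks out a five-membered ring of the oxygen, C2, C6, C7 and C4. Where are the double bonds? Two are drawn, C3-C8 and C6-C7.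

What sits at the reacting atoms? C2 and C4 each carry one hydrogen and are both bonded to the bridging oxygen. C6 and C7 also carry one hydrogen each. C3 bears the methyl ester group, and C8 bears a furan ring, attached through one of its ring carbons.

What do you get when C2-C8 and C4-C3 are gone? One molecule becomes two. C3 and C8 leave as a single fragment, and C3-C8 becomes a triple bond: an alkyne with the ester group on C3 and the furan ring on C8. In the other molecule, C2-C6 rises to a double bond, as does C7-C4, and C6-C7 drops to a single bond. The result is a new furan ring, with C2 and C4 as the carbons next to its oxygen.

The two barriers told here count from the reactant at its lowest located minimum; in this class one molecule passes through the saddle point; all at B3LYP-D3(BJ)/def2-SVP in the gas phase, the geometries and harmonic frequencies too. At absolute zero the vibrations still hold energy, the zero-point energy; its change up to the saddle point corrects the electronic barrier. This step has an electronic barrier of 38.4 kcal/mol; with zero-point energy it stands at 35.9 kcal/mol: a correction of -2.5 kcal/mol. Four in five of 222 counted steps of the class show a correction from -3.4 kcal/mol to -2.3 kcal/mol, median -2.9 kcal/mol; this step's correction lies inside that range. To estimate a further step of this class, take 2.9 kcal/mol off its electronic barrier and expect to be within 0.6 kcal/mol, as for at least four in five counted steps. The rule's answer for this step is 35.5 kcal/mol, the calculated barrier 35.9 kcal/mol; they part by 0.4 kcal/mol: inside the margin.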